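What can be trusted before any calculation? Only the drawing. Both reactants, `[O:5]=[C:4]1[O:6][C:8](c2ccc(F)cc2)=[C:1](Cl)[C:7]1=[O:3]` and `[O:5]=[C:4]1[O:6][C:8](c2ccccc2F)=[C:1](Cl)[C:7]1=[O:3]`, are drawn as five-membered rings of O6, C4, C7, C1 and C8. Chlorine sits on C1, C7 bears O3 and C4 bears O5, each as a carbonyl oxygen, and C8 carries the aryl ring. What must happen to these atoms? O6-C4 breaks and C4-C7 breaks, and C4 leaves with O5 as carbon monoxide, with C4-O5 rising to a triple bond. In the remaining chain, O6-C8 rises to a double bond, C1-C8 drops to a single bond and C7-C1 rises to a double bond. That leaves a ketene whose C1 holds the chlorine and the carbonyl carbon C8.

The two reactions differ in one thing: the ring on C8 is 4-fluorophenyl in one member and 2-fluorophenyl in the other. C8 itself changes its bonds in the step, while the fluorine stands on the phenyl ring, away from the reacting atoms. Can a fluorine placed there reach the barrier at all?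

The forecaster reasoned that the transition state would feel the fluorine only as a faint perturbation on C8. It expected the donation from the fluorine of the 4-fluorophenyl member to arrive undiluted at the position developing positive character. The 2-fluorophenyl member would pay a small inductive and conformational price, it argued. The forecaster concluded that the two barriers should be effectively the same, with a small residual in favour of the 4-fluorophenyl member.

The level is ωB97M-V/def2-TZVP//B3LYP-D3(BJ)/def2-SVP in the gas phase and the energies are given in electronic energy, unless something else is named; a barrier is counted from the reactant at its lowest located minimum. The blind forecast that the two barriers would come out about the same does not hold: the barrier in electronic energy above the reactant at its lowest located minimum at ωB97M-V/def2-TZVP//B3LYP-D3(BJ)/def2-SVP in the gas phase for the 4-fluorophenyl member, 33.0 kcal/mol, is higher than that for the 2-fluorophenyl member, 31.2 kcal/mol. Put as one difference between the members, the barrier in electronic energy above the reactant at its lowest located minimum at ωB97M-V/def2-TZVP//B3LYP-D3(BJ)/def2-SVP in the gas phase of the 2-fluorophenyl member lies 1.8 kcal/mol below that of the 4-fluorophenyl member. As for the width of that gap, the blind forecast of 0.6 kcal/mol for the gap between the two barriers in electronic energy above the reactant at its lowest located minimum at ωB97M-V/def2-TZVP//B3LYP-D3(BJ)/def2-SVP in the gas phase came out 1.2 kcal/mol too small.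

What, then, do the two transition states look like? By bond order is meant the Wiberg bond order in the IAO basis, by charge the IAO charge, at B3LYP-D3(BJ)/def2-SVP. Take the pair of breaking bonds, O6-C4 and C4-C7, in one member at a time: at the transition state of the 4-fluorophenyl member, C4-C7 is less advanced than O6-C4. For the other member, at the transition state of the 2-fluorophenyl member, C4-C7 is less advanced than O6-C4. What of the charges on the reacting atoms, and how evenly do the two bonds change? The two members are about the same in the mean share of their change in bond order that the two breaking bonds have made, the charge on O6, the charge on C4, the charge on C7 and the synchronicity, all at the transition state. How close to the products does the saddle point stand? The transition state is late in both members.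

Where does the step end, once carbon monoxide and the ketene are apart? The reaction energy in electronic energy between the separate, relaxed molecules of the two sides at ωB97M-V/def2-TZVP//B3LYP-D3(BJ)/def2-SVP in the gas phase for the 4-fluorophenyl member, 20.5 kcal/mol, is higher than that for the 2-fluorophenyl member, 18.5 kcal/mol.

One doubt remains: how far does the barrier comparison hang on the level used? The barrier in electronic energy above the reactant at its lowest located minimum at B3LYP-D3(BJ)/def2-SVP in the gas phase for the 2-fluorophenyl member, 32.6 kcal/mol, is lower than that for the 4-fluorophenyl member, 35.4 kcal/mol.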